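`COC(=O)C[C:5](=[CH2:9])[CH2:3][S@@:2](C)=[O:1]>>COC(=O)C[C:5]([CH2:9][O:1][S:2]C)=[CH2:3]`

`CC(C)O[C:5](=[CH2:9])[CH2:3][S@@:2](C)=[O:1]>>CC(C)O[C:5]([CH2:9][O:1][S:2]C)=[CH2:3]`

The two reactions shown share their class: either one, taken from left to right as drawn, is a [2,3]-sigmatropic rearrangement of an allylic sulfoxide or selenoxide (the Mislow-Evans type).

The single change between the two structures is the group on C5: a methylene carrying a methyl ester in the (methoxycarbonyl)methyl member, an isopropyl group joined through an oxygen atom in the isopropoxy member. On the left-hand side of each reaction stands an allylic sulfoxide. There C5 carries a terminal methylene, C9, through a double bond and a second methylene, C3, through a single bond; C3 is bonded to S2, which bears a methyl group and O1. On the right-hand side C3 is the terminal methylene, and C9 is joined through O1 to S2, in a sulfenate ester. In both reactions the C9-O1 bond forms and the C3-S2 bond breaks. C9-C5 drops to a single bond, C5-C3 rises to a double bond, and S2-O1 drops to a single bond. On both sides the changed group stands on C5, an atom whose bonds change, and next to C3 and C9, the carbon atoms of the bond broken and the bond formed.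

Lower means further towards the negative; at 1.0 kcal/mol or less apart, two reaction energies are too close to call; the same structures, those optimised at B3LYP-D3(BJ)/def2-SVP, are used at both levels; a reaction energy is, for both members, the difference between the reactant and the product, each at its lowest located minimum, left-hand side subtracted from right-hand side; the reaction energies compared are electronic ones, for the gas phase.

The (methoxycarbonyl)methyl member has a reaction energy of -0.3 kcal/mol at M06-2X/def2-TZVP, the isopropoxy member one of 0.8 kcal/mol; the two differ by 1.1 kcal/mol, with the (methoxycarbonyl)methyl member the lower.

The reaction energies at ωB97M-V/def2-TZVP are 2.1 kcal/mol (the (methoxycarbonyl)methyl member) and 2.4 kcal/mol (the isopropoxy member); with a difference of 0.3 kcal/mol no lower member is named.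

Run the isopropoxy member's reaction forwards and the (methoxycarbonyl)methyl member's backwards, on paper: the energy of that exchange is the isopropoxy member's reaction energy less the (methoxycarbonyl)methyl member's.

Putting ωB97M-V/def2-TZVP in place of M06-2X/def2-TZVP shifts the (methoxycarbonyl)methyl member's reaction energy by +2.4 kcal/mol and the isopropoxy member's by +1.6 kcal/mol; that takes the difference from +1.1 kcal/mol to +0.3 kcal/mol: a change of 0.8 kcal/mol.

In this class, where 155 pairs of 130 reactions are counted, the median sizes are 1.7 kcal/mol for the shift of a reaction energy and 0.3 kcal/mol for the change of a difference; in eight pairs out of ten the change stays at 0.5 kcal/mol or less; 96 pairs can be ranked at M06-2X/def2-TZVP, and at ωB97M-V/def2-TZVP the ranking is unchanged in 83, reversed in none and lost, as too close, in 13; this pair was itself counted for the class.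

For a pair of the class that was not counted, the difference at ωB97M-V/def2-TZVP can be put equal to the one at M06-2X/def2-TZVP, a rule that is off by 0.5 kcal/mol or less eight times out of ten; the lower member stays the lower in 83 of 96 pairs that can be ranked; a difference changes by 0.3 kcal/mol in the median, a reaction energy on its own shifts by 1.7 kcal/mol: at least twice as much; the counts compare one setting with the other and give no verdict on either level.

Carried over unchanged, this pair's difference would be off by 0.8 kcal/mol, outside the 0.5 kcal/mol allowed; the (methoxycarbonyl)methyl member lies lower at M06-2X/def2-TZVP, while at ωB97M-V/def2-TZVP no lower member can be named.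

How often such an estimate holds was counted on some computed cases of the class; for further cases it may hold less often.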